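Which atom of `Cl[C:2]#[N+:1][O-:6]` ends up on the carbon that carries the acetyl group of `CC(=O)/[CH:8]=[CH:7]/C(F)(F)F`? In the first molecule, chlorine sits on C2, C2 is triple-bonded to N1, and N1 carries O6, with a formal positive charge on N1 and a formal negative charge on O6. The two ends of this unit, C2 and O6, are the atoms that take up new bonds. In the second molecule, C7 and C8 are joined by a double bond; C8 carries the acetyl group and C7 the trifluoromethyl group. Two pairings of these ends can be drawn.

On the acetyl-bearing carbon at oxygen path, O6-C8 forms and C2-C7 forms, giving `CC(=O)[C@H:8]1[O:6][N:1]=[C:2](Cl)[C@@H:7]1C(F)(F)F`. On the acetyl-bearing carbon at carbon path, C2-C8 forms and O6-C7 forms, giving `CC(=O)[C@@H:8]1[C:2](Cl)=[N:1][O:6][C@H:7]1C(F)(F)F`. Each product is a five-membered ring of O6, N1, C2 and the two carbons of the former alkene, with chlorine still on C2. In both, C7-C8 drops to a single bond and C2-N1 drops to a double bond.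

Three questions are open. What do the two transition states look like? How high does each one stand? And what, beyond height, tells them apart?

In the calculation, the two transition states share a shape: in each, the reacting atoms form a ring of five atoms, and the acetyl carbonyl group is s-cis to the reacting C7-C8 double bond. Each can be read through its distances and through its bonding. By bond order is meant the Wiberg bond order in the IAO basis, at B3LYP-D3(BJ)/def2-SVP. The calculation places C2-C7 at 2.27 Å and O6-C8 at 2.37 Å at the transition state of the acetyl-bearing carbon at oxygen path. On that measure, the two forming bonds have made 22% of their change in bond order on average. Turning to the rival pairing, the computed geometry puts C2-C8 at 2.32 Å and O6-C7 at 2.27 Å at the transition state of the acetyl-bearing carbon at carbon path. Here too the bonding can be read off: the two forming bonds have made 23% of their change in bond order on average.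

Both paths start from the same two molecules. Unless something else is named, an energy here is an electronic energy at ωB97M-V/def2-TZVP on geometries from B3LYP-D3(BJ)/def2-SVP in the gas phase, and a barrier is counted from the separated molecules. How high, then, are the two saddle points? From the acetyl-bearing carbon at oxygen path to the acetyl-bearing carbon at carbon path the barrier in electronic energy above the separated molecules at ωB97M-V/def2-TZVP//B3LYP-D3(BJ)/def2-SVP in the gas phase goes up by 2.2 kcal/mol, from 4.9 kcal/mol to 7.1 kcal/mol. Between the two pairings, the acetyl-bearing carbon at oxygen path is favoured over the acetyl-bearing carbon at carbon path, of the paths computed.

What else separates the two saddle points? Start with the extent of bond change. The mean share of their change in bond order that the two forming bonds have made at the transition state of the acetyl-bearing carbon at oxygen path, 22%, and that at the transition state of the acetyl-bearing carbon at carbon path, 23%, are about the same. Is the making of the two new bonds balanced alike in both? The synchronicity at the transition state of the acetyl-bearing carbon at oxygen path, 0.85, is smaller than that at the transition state of the acetyl-bearing carbon at carbon path, 0.98. For the rival pairing, the calculation adds that C2-C8 and O6-C7 are about equally far along at the transition state of the acetyl-bearing carbon at carbon path. Where along the reaction do the saddle points stand? The transition state is early in both paths. Do the products differ as the saddle points do? The reaction energy in electronic energy between the separate, relaxed molecules of the two sides at ωB97M-V/def2-TZVP//B3LYP-D3(BJ)/def2-SVP in the gas phase on the acetyl-bearing carbon at oxygen path, -59.5 kcal/mol, and that on the acetyl-bearing carbon at carbon path, -58.7 kcal/mol, are about the same. One further pair of barrier values remains, taken from the energies of the geometry optimisation itself. The barrier in electronic energy above the separated molecules at B3LYP-D3(BJ)/def2-SVP in the gas phase on the acetyl-bearing carbon at oxygen path, -0.3 kcal/mol, is lower than that on the acetyl-bearing carbon at carbon path, 1.9 kcal/mol.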